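The bonds to be made and broken stand in the drawn reaction `C[B:3](C)[CH2:5]/[CH:6]=[CH:8]/C1CCC1>>C[B:3](C)[C@@H:8](C1CCC1)[CH:6]=[CH2:5]`: B3-C8 forms and B3-C5 breaks. As drawn, from left to right, this step is a 1,3-borotropic shift of an allylboron compound. The reactant is a neutral organoborane. Its boron atom, B3, bears two methyl groups and the methylene carbon C5; with these three carbon substituents it carries no fourth ligand and no formal charge. C5 is bonded to C6, and C6 is joined by the drawn double bond to C8. C5 bears two hydrogens, and C6 and C8 bear one each. C8 also carries a cyclobutyl group, attached through a ring carbon. The double bond is drawn trans, with C5 and the cyclobutyl group on opposite sides of it. C5, C6 and C8 make up an open chain of three carbons, with boron at the C5 end and the ring at the C8 end. Four bonds change. At the C8 end of the chain, B3-C8 forms. At the C5 end, B3-C5 breaks. Within the chain, C5-C6 rises to a double bond and C6-C8 drops to a single bond. B3 keeps its two methyl groups in the same step, the cyclobutyl group remains on C8, and every hydrogen remains on its carbon. In the product, C5 is the methylene end of a terminal vinyl group, with no bond to boron. C8 now bears B3, the cyclobutyl group, C6 and one hydrogen, four different substituents, and it is drawn as a stereocentre of one defined configuration. B3LYP-D3(BJ)/def2-SVP for energies, geometries and harmonic frequencies alike, an ideal gas at 298.15 K and 1 atm; in this class one molecule passes through the saddle point, and barriers count from the reactant at its lowest located minimum. Added here are the changes in zero-point energy and thermal enthalpy and the entropy term, which is minus the temperature times the change in entropy. A correction of +3.4 kcal/mol leads from 14.9 kcal/mol in electronic energy to 18.3 kcal/mol in free energy. One molecule keeps its translation and nearly all its rotation: the entropy term alone comes to +3.5 kcal/mol. Over 131 counted reactions of the class: a median of +2.8 kcal/mol, +1.4 kcal/mol to +4.1 kcal/mol for four in five; here it lies inside that range. For a further reaction of the class: its electronic barrier plus 2.8 kcal/mol, margin 1.4 kcal/mol: enough in at least four of five counted reactions. 14.9 kcal/mol plus 2.8 kcal/mol makes 17.7 kcal/mol; computed: 18.3 kcal/mol; the gap, 0.6 kcal/mol, lies inside the margin.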